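`C/[CH:4]=[N:2]\[C:1](O)=[N:7]\N`

Which bonds have to be made and broken among C4, N2, C1 and N7 in `C/[CH:4]=[N:2]\[C:1](O)=[N:7]\N>>C[CH:4]1[N:7](N)[C:1](O)=[N:2]1`? A class means here the same pattern of bonds that form, break or change their order, between the same elements; its members are steps of two public data sets, computed anew.

What does the reactant hold? It is an open chain: a methyl group on C4, a double bond from C4 to N2, a single bond from N2 to C1, and a double bond from C1 to N7, which carries an amino group. C4 also bears one hydrogen, C1 bears a hydroxyl group, and N2 bears nothing beyond C4 and C1. Counted from the methyl carbon to the amino nitrogen, the chain has six heavy atoms, and the hydroxyl oxygen stands off it on C1.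

Which bonds change? C4-N7 forms, and it is the one new bond. C4 and N7 stand at the two ends of a stretch of three bonds, so the new bond closes that stretch on itself. C4-N2 drops to a single bond. C1-N2 rises to a double bond. C1-N7 drops to a single bond. Nothing breaks: these three bonds each keep their two atoms joined and change in order alone.

What happens to the groups? The methyl, hydroxyl and amino groups stay on the atoms that carry them in the reactant, and no hydrogen changes its atom.

What shape do the reacting atoms take? At the saddle point, C4, N7, C1 and N2 form a ring of four atoms.

What is new in the product? It is a four-membered ring of two carbons and two nitrogens. C4 now bears both ring nitrogens beside its methyl group and hydrogen, N7 bears two ring bonds and the amino group, and the double bond at C1 now goes to N2.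

Both barriers are electronic energies in the gas phase, counted from the minimum at the reactant end of the path, on geometries from B3LYP-D3(BJ)/def2-SVP. Between B3LYP/def2-SVP and B3LYP-D3(BJ)/def2-SVP this step's barrier moves by -0.2 kcal/mol: from 36.4 kcal/mol to 36.2 kcal/mol. The class's own record, 33 steps computed alike: a median move of -0.2 kcal/mol, eight of ten from -0.5 kcal/mol to +0.1 kcal/mol: this step lies inside that span. Between B3LYP/def2-SVP and B3LYP-D3(BJ)/def2-SVP the class's median move is small, -0.2 kcal/mol: on a next step of this class computed alike it is the allowance that counts: 0.3 kcal/mol around the barrier at B3LYP/def2-SVP with the median added, as in eight of ten or more of these steps. For this step too the sum came within the allowance: 36.2 kcal/mol, 0.0 kcal/mol from its barrier at B3LYP-D3(BJ)/def2-SVP; with nothing added the two barriers lie 0.2 kcal/mol apart; this step is itself among the 33 steps counted.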